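As drawn, the reaction is `CC(C)C[C:6](/[CH:7]=[C:8](/C)[O:9][SiH3:3])=[O:1]>>CC(C)C/[C:6](=[CH:7]/[C:8](C)=[O:9])[O:1][SiH3:3]`. The step drawn here, read from left to right, is a 1,5-shift of a silyl group between the two oxygens of a silyl enol ether of a 1,3-dicarbonyl compound. In the reactant, C6 is a ketone carbon: it holds O1 by a double bond and carries an isobutyl group through that group's methylene carbon. Its neighbour C7 bears one hydrogen and is joined by a double bond to C8, which carries a methyl group and O9. O9 holds the silyl group, whose silicon Si3 bears three hydrogens and no carbon. O1 has no partner beyond C6. In the product, the silyl group stands on O1, C6 is the enol ether carbon, and C8 is the carbon of a methyl ketone. Si3 passes from O9 to O1: the O1-Si3 bond forms and the O9-Si3 bond breaks. Along the chain that links the two oxygens, C6-C7 rises to a double bond and C8-O9 rises to a double bond, while O1-C6 drops to a single bond and C7-C8 drops to a single bond. Barriers are told in electronic energy, at B3LYP-D3(BJ)/def2-SVP; a barrier is counted from the reactant at its lowest located minimum; a solvent model enters by single points alone, on the geometries optimised in the gas phase. In a conductor-like polarizable continuum model of acetonitrile this step's barrier is 3.4 kcal/mol; in the SMD (solvation model based on density) continuum model of acetonitrile it is 3.2 kcal/mol: a change of -0.2 kcal/mol. Taking the 171 counted steps of the class together, this change of model moves the barrier by -0.2 kcal/mol in the median; -0.3 kcal/mol to -0.2 kcal/mol covers eight of ten steps; this step belongs to those counted and lies at the upper edge of that span. If a further step of this class is in question, the class's rule gives that step's barrier in the SMD model of acetonitrile as the one in the conductor-like model of acetonitrile less 0.2 kcal/mol, the margin being 0.1 kcal/mol, the span's greatest distance from the median; that margin is on the change of model alone. For the step at hand, 3.4 kcal/mol less 0.2 kcal/mol gives 3.2 kcal/mol, the very value computed in the SMD model of acetonitrile, to the tenth; without the 0.2 kcal/mol of the rule the gap is 0.2 kcal/mol.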